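`CC[c:6]1o[cH:2][cH:9][cH:1]1.N#C/[CH:7]=[CH:5]/C#N`

Six atoms carry all the bond changes of this step, and at the saddle point they form a ring of six atoms: C6, C1, C9 and C2 of the furan `CC[c:6]1o[cH:2][cH:9][cH:1]1`, and C5 and C7 of the dinitrile `N#C/[CH:7]=[CH:5]/C#N`. In the furan, C6 bears the ethyl group and is joined to the ring oxygen, which is joined in turn to C2; C1 and C9 lie between them. In the dinitrile, C7 and C5 are doubly bonded and each bears a cyano group. Two bonds form: C6-C7 closes, and C2-C5 closes. Within the furan, C6-C1 drops to a single bond and C9-C2 drops to a single bond, while C1-C9 rises to a double bond. Between the two cyano-bearing carbons, C7-C5 drops to a single bond. The product `CC[C@:6]12O[C@H:2]([CH:9]=[CH:1]1)[C@H:5](C#N)[C@H:7]2C#N` keeps the oxygen as a bridge from C6 to C2.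

The saddle point and the minima on both sides were optimised at B3LYP-D3(BJ)/def2-SVP in the gas phase; each of the other levels is a single point on those structures. How high is the barrier, and by how much does the number differ when another level evaluates the same structures? As a convention for what comes next, barriers are counted from the separated molecules; unless something else is named they are given in electronic energy, in the gas phase, at B3LYP-D3(BJ)/def2-SVP.

The shifts are taken with the basis sets of the geometry's own functional at the start. With the Pople-type basis set, going from B3LYP-D3(BJ)/def2-SVP to B3LYP-D3(BJ)/6-31G(d)//B3LYP-D3(BJ)/def2-SVP, in electronic energy in the gas phase, lowers the barrier, counted from the separated molecules, by 1.1 kcal/mol. For the triple-zeta basis set, going from B3LYP-D3(BJ)/def2-SVP to B3LYP-D3(BJ)/def2-TZVP//B3LYP-D3(BJ)/def2-SVP, in electronic energy in the gas phase, raises the barrier, counted from the separated molecules, by 3.3 kcal/mol. The second functional comes next, again with both basis sets. With the basis set of the geometry, going from B3LYP-D3(BJ)/def2-SVP to PBE0-D3(BJ)/def2-SVP//B3LYP-D3(BJ)/def2-SVP, in electronic energy in the gas phase, lowers the barrier, counted from the separated molecules, by 4.4 kcal/mol. With the triple-zeta basis set, going from B3LYP-D3(BJ)/def2-SVP to PBE0-D3(BJ)/def2-TZVP//B3LYP-D3(BJ)/def2-SVP, in electronic energy in the gas phase, lowers the barrier, counted from the separated molecules, by 1.9 kcal/mol.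

What are the barriers themselves? Listed in this order of levels, keeping the structures of the saddle point and of the minima on both sides as B3LYP-D3(BJ)/def2-SVP gave them, the barrier in electronic energy above the separated molecules in the gas phase is 10.8 kcal/mol at B3LYP-D3(BJ)/def2-SVP, 9.7 kcal/mol at B3LYP-D3(BJ)/6-31G(d), 14.1 kcal/mol at B3LYP-D3(BJ)/def2-TZVP, 6.4 kcal/mol at PBE0-D3(BJ)/def2-SVP and 8.8 kcal/mol at PBE0-D3(BJ)/def2-TZVP.

What does the step release or cost between its two sides? The optimisation level yields a reaction energy of -9.9 kcal/mol in electronic energy between the separate, relaxed molecules of the two sides at B3LYP-D3(BJ)/def2-SVP in the gas phase. The single point with the Pople-type basis set has a reaction energy of -11.5 kcal/mol in electronic energy between the separate, relaxed molecules of the two sides at B3LYP-D3(BJ)/6-31G(d)//B3LYP-D3(BJ)/def2-SVP in the gas phase. Next in the order stands a reaction energy of -5.7 kcal/mol in electronic energy between the separate, relaxed molecules of the two sides at B3LYP-D3(BJ)/def2-TZVP//B3LYP-D3(BJ)/def2-SVP in the gas phase. For the second functional the calculation finds a reaction energy of -19.1 kcal/mol in electronic energy between the separate, relaxed molecules of the two sides at PBE0-D3(BJ)/def2-SVP//B3LYP-D3(BJ)/def2-SVP in the gas phase. The series closes with a reaction energy of -16.1 kcal/mol in electronic energy between the separate, relaxed molecules of the two sides at PBE0-D3(BJ)/def2-TZVP//B3LYP-D3(BJ)/def2-SVP in the gas phase.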